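What sits on and next to the reacting atoms can be read off the reaction as drawn: `c1coc([C:8]2=[CH:11][CH2:9][CH2:7][CH:5]=[CH:12]2)c1.N#C/[CH:10]=[CH:2]/C#N>>c1coc(-[c:8]2[cH:12][cH:5][cH:7][cH:9][cH:11]2)c1.N#C[CH2:10][CH2:2]C#N`. The step drawn here, read from left to right, is a transfer of two hydrogens from a dihydroarene to an alkene, drawn as one step.

Which atoms carry the hydrogens at the start? The six-membered carbon ring of `[CH:5]1=[CH:12][C:8](c2ccco2)=[CH:11][CH2:9][CH2:7]1` holds two neighbouring methylene groups, C9 and C7. H9 sits on C9 and H7 on C7. C9 is bonded to C11 and C7 to C5, and C11 and C5 are the two ends of the ring's diene, whose double bonds are C8-C11 and C5-C12. C8, an inner atom of that diene, carries the furan ring, joined through the furan carbon next to the oxygen.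

Which atoms receive them? In `N#C/[CH:10]=[CH:2]/C#N` the double bond is C10-C2. C10 and C2 each bear one cyano group and one hydrogen, and the two cyano groups stand trans across the double bond.

Which bonds change? The H9-C9 and C7-H7 bonds break. H9-C10 and H7-C2 form, and C10-C2 drops to a single bond.

What is new in the products? The carbon ring of `[cH:7]1[cH:5][cH:12][c:8](-c2ccco2)[cH:11][cH:9]1` is a benzene ring with the furan on C8, and C9 and C7 each bear one hydrogen. In this ring C9-C7, C9-C11 and C7-C5, single as drawn in the reactant, gain double-bond character, and C5-C12 and C8-C11, double as drawn in the reactant, are bonds of the benzene ring. In `N#C[CH2:10][CH2:2]C#N`, C10 and C2 each bear a cyano group and two hydrogens.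

Geometries from B3LYP-D3(BJ)/def2-SVP; on them electronic energies in the gas phase, barriers from the separated molecules. +1.8 kcal/mol: by so much this step's barrier moves from M06-2X/def2-TZVP, 27.9 kcal/mol, to ωB97M-V/def2-TZVP, 29.7 kcal/mol. Its class, 33 steps computed alike, has a median of +1.3 kcal/mol for that change, with eight of ten from +0.9 kcal/mol to +1.7 kcal/mol: this step lies over the upper end of that span. The barrier at M06-2X/def2-TZVP with the class's median added came within 0.4 kcal/mol of the barrier at ωB97M-V/def2-TZVP in eight of ten or more of these steps: allow for as much on a next step of the class. For this step the sum is 29.2 kcal/mol and the barrier at ωB97M-V/def2-TZVP 29.7 kcal/mol: 0.5 kcal/mol apart, outside the allowance; taken as it is, the barrier at M06-2X/def2-TZVP misses that at ωB97M-V/def2-TZVP by 1.8 kcal/mol; this step is itself among the 33 steps counted.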